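`C1CC1[C:5]#[N+:4][CH2-:9].C/[N:1]=[CH:8]/CC(F)(F)F`

Two bonds have to be made here, C5-C8 and C9-N1, and the drawing has none breaking: `C1CC1[C:5]#[N+:4][CH2-:9].C/[N:1]=[CH:8]/CC(F)(F)F>>C[N:1]1[CH2:9][N:4]=[C:5](C2CC2)[C@H:8]1CC(F)(F)F`. C8-N1 drops to a single bond, double in the imine and single in the ring.

The step drawn here, read from left to right, is a 1,3-dipolar cycloaddition of a nitrile ylide to an imine.

Reading the left partner, `[CH2-:9][N+:4]#[C:5]C1CC1`: C5 carries the cyclopropyl group and is triple-bonded to N4, which holds the formal positive charge, and N4 is joined to C9, a methylene end with the formal negative charge. The right partner, `C/[N:1]=[CH:8]/CC(F)(F)F`: N1 carries a methyl group and is double-bonded to C8, and C8 carries the trifluoroethyl group and one hydrogen. Both new bonds join the ends of the nitrile ylide, C5 and C9, to the two atoms of the imine double bond.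

In the product, `C[N:1]1[CH2:9][N:4]=[C:5](C2CC2)[C@H:8]1CC(F)(F)F`, the atoms N1, C9, N4, C5 and C8 are linked in that order and back to N1. The new ring has five members. The link between C5 and N4 is drawn triple on the left and double on the right. C8 is now a stereocentre, and the drawn product carries no formal charge. The cyclopropyl group stays on C5 and the methyl group stays on N1.

Numbers now. Here the level is B3LYP-D3(BJ)/def2-SVP in the gas phase, energies are told in electronic energy and a barrier is measured from the complex of the two partners, save where something else is named. The charges are IAO charges and the bond orders are of Wiberg's kind, in the IAO basis. Along the path, along the path the bonds change in one stage.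

The two atom pairs to watch are C5 with C8 and C9 with N1. Once 2% of the stretch of the path in which the bonds change lies behind, the electronic energy at B3LYP-D3(BJ)/def2-SVP in the gas phase has come to 4.9 kcal/mol above the complex of the two partners; C5-C8 measures 2.65 Å (bond order 0.07), C9-N1 measures 2.92 Å (0.04).

Where does the transition state lie? The transition state lies at 46% of the stretch of the path in which the bonds change.

How high is that saddle point? The calculation gives a 9.4 kcal/mol barrier at B3LYP-D3(BJ)/def2-SVP in the gas phase, in electronic energy, above the complex of the two partners. Beside that barrier stands a 10.2 kcal/mol barrier at ωB97M-V/def2-TZVP//B3LYP-D3(BJ)/def2-SVP in the gas phase, in electronic energy, above the complex of the two partners.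

How far have the bond changes come there? Judged by how far the bond changes have come at the transition state, 26% on average (under 40% early, over 60% late), the transition state is early; the per cent of the stretch says where it lies on the way, which is another measure.

Do C5-C8 and C9-N1 change together or one after the other? Along the path C5-C8 and C9-N1 change together.

Downstream of the transition state, look again at C5-C8 and C9-N1. Once 74% of the stretch of the path in which the bonds change lies behind, the electronic energy at B3LYP-D3(BJ)/def2-SVP in the gas phase has come to 6.3 kcal/mol below the complex of the two partners; C5-C8 measures 1.98 Å (bond order 0.69), C9-N1 measures 1.91 Å (0.70). From the point at 74% of that stretch the energy has 49.6 kcal/mol yet to fall to the minimum at the product end of the path. The step has a reaction energy of -55.9 kcal/mol at B3LYP-D3(BJ)/def2-SVP in the gas phase, in electronic energy, between the minima at the two ends of the path.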